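A: The problem. Take `C[C:5]1=N[CH2:4][CH2:3][O:7]1>>[O:7]=[CH2:3].C[C:5]1=N[CH2:4]1`, in which a five-membered ring gives formaldehyde and a three-membered ring. How high is the barrier, and how long are C4-C5, C3-C4 and C5-O7 at the transition state? Energies are given in electronic energy at B3LYP-D3/TZVP in the gas phase, unless something else is named, and a barrier is counted from the reactant as the data set optimised it on its own. Bond orders and charges are ours, at B3LYP-D3(BJ)/def2-SVP on the geometries of the RGD1 data set; the energies are that set's own, at B3LYP-D3/TZVP; the set assigned the saddle point to this reaction with a trained classifier, and it reports no path followed from it at a DFT level.

B: Read the reactant for me.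

A: The ring holds C5, the nitrogen, C4, C3 and O7. C5 bears the methyl group and the double bond to nitrogen, and it is bonded to O7. C4 sits between nitrogen and C3, and C3 is bonded to O7.

B: And the products?

A: C3 and O7 make up formaldehyde. C5, nitrogen and C4 make up the three-membered ring. So C3-C4 breaks, C5-O7 breaks, and C4-C5 forms. The bond C3-O7 rises to a double bond.

B: What kind of transition state does that list give?

A: The reacting atoms are C4, C5, O7 and C3, and they form a ring of four atoms. The open questions are how long the three bonds are there, how far each has changed, and what it costs.

B: The lengths, then.

A: The calculation gives C4-C5 at 1.71 Å and C3-C4 at 1.81 Å and C5-O7 at 2.12 Å at the transition state.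

B: How much bonding remains in the two breaking bonds? Say what you count with.

A: For what is counted, the bond orders are of Wiberg's kind, in the IAO basis and the charges are IAO charges, at B3LYP-D3(BJ)/def2-SVP on the data set's geometries. On the two breaking bonds, the bond order of C3-C4 at the transition state, 0.60, is larger than that of C5-O7, 0.23.

B: And each bond as a share of its own change?

A: For the carbon-oxygen bond that breaks, C5-O7 has made 78% of its change in bond order at the transition state. For the other two, C4-C5 has made 52% of its change in bond order, and C3-C4 has made 39% of its change in bond order.

B: What of the bond that stays inside formaldehyde?

A: The calculation gives a C3-O7 bond order of 1.31.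

B: Where does the saddle point stand as a whole?

A: By the calculation, on average the three forming and breaking bonds stand at 57% of their change in bond order, and the saddle point is central.

B: Does charge build up on the oxygen and on the carbon it leaves?

A: The calculation puts -0.60 e on O7 at the transition state and 0.34 e on C5.

B: Now the energies. How do the two sides compare?

A: The calculation gives a reaction energy of 57.0 kcal/mol in electronic energy at B3LYP-D3/TZVP in the gas phase (between the molecules of the two sides, each as the data set optimised it on its own).

B: How high is the climb?

A: The calculation gives a barrier of 104.7 kcal/mol in electronic energy at B3LYP-D3/TZVP in the gas phase (above the reactant as the data set optimised it on its own).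

B: And the way back?

A: For the back reaction the calculation gives a 47.8 kcal/mol reverse barrier in electronic energy at B3LYP-D3/TZVP in the gas phase (above the separate products, each as the data set optimised it on its own).

The answer: a barrier of 104.7 kcal/mol in electronic energy at B3LYP-D3/TZVP in the gas phase (above the reactant as the data set optimised it on its own); C4-C5 at 1.71 Å and C3-C4 at 1.81 Å and C5-O7 at 2.12 Å at the transition state.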